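The bonds to be made and broken are read off the reaction `C[SiH:2](C)[C@H:6]1[CH:5]=[CH:4][CH:8]=[C:1]1c1ccc(Cl)cc1>>C[SiH:2](C)[C@@H:5]1[CH:6]=[C:1](c2ccc(Cl)cc2)[CH:8]=[CH:4]1`. The step drawn here, read from left to right, is a [1,5]-sigmatropic shift of a silyl group around a cyclopentadiene ring. Si2-C5 forms and Si2-C6 breaks. The reactant has a ring of five carbon atoms, linked in the sequence C6, C5, C4, C8, C1 and back to C6. C6 is the one saturated ring atom: it bears a hydrogen and the dimethylsilyl group, whose silicon Si2 carries two methyl groups and one hydrogen. The ring's two double bonds are C5-C4 and C8-C1, with the single bond C4-C8 between them. C5, C4 and C8 each bear one hydrogen, and C1 bears a para-chlorophenyl group, so the two substituents of the ring stand on the adjacent atoms C6 and C1. C5, the carbon that takes up silicon, is the other ring neighbour of C6. Along the ring, C6-C1 rises to a double bond and C4-C8 rises to a double bond, while C5-C4 drops to a single bond and C8-C1 drops to a single bond. The ring bond joining the two carbons that exchange silicon is single on both sides of the reaction. In the product, C5 is the saturated ring atom, bearing its hydrogen and the dimethylsilyl group, and the new double bonds of the ring are C6-C1 and C4-C8. C6 now bears one hydrogen and lies between C5 and C1, which keeps the para-chlorophenyl group. Silicon keeps both methyl groups and its hydrogen. Reactant and product are isomers. The geometries come from B3LYP-D3(BJ)/def2-SVP; the barriers, electronic energies in the gas phase, count from the reactant at its lowest located minimum. This step's barrier is 16.0 kcal/mol at B3LYP-D3(BJ)/def2-SVP and 14.1 kcal/mol at ωB97M-V/def2-TZVP: it moves by -1.9 kcal/mol. In its class, 212 steps computed alike, the same change comes to -1.7 kcal/mol in the median and to between -2.6 kcal/mol and -1.3 kcal/mol in eight of ten: this step lies inside that span. Add the class's median to a barrier at B3LYP-D3(BJ)/def2-SVP: in eight of ten or more of these steps the sum lay within 0.9 kcal/mol of the barrier at ωB97M-V/def2-TZVP; on a next step of the class allow for as much. This step's own sum, 14.3 kcal/mol, misses its barrier at ωB97M-V/def2-TZVP by 0.2 kcal/mol: within the allowance.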